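Look at the structures as drawn: `C[C:4](/[CH:8]=[N:9]/c1ccoc1)=[N+:2]=[N-:5]>>C[c:4]1[cH:8][n:9](-c2ccoc2)[n:5][n:2]1`. C4 carries a methyl group and the diazo unit, with N2 bonded to it and N5 at the end. Beside C4 stands C8, a carbon with one hydrogen, doubly bonded to N9, and N9 carries a furan ring. As drawn, from left to right, this step is a ring closure of an alpha-diazoimine to a 1,2,3-triazole. What has to happen? N9-N5 forms, and that is the one new bond in the drawing. In the drawn product, C8-C4 rises to a double bond, and N9-C8 and C4-N2 each drop to a single bond. The product holds a five-membered ring, with a methyl group on one carbon and the furan ring on one nitrogen.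

So what do you want to know? How high is the climb to the saddle point? And when somebody quotes "the barrier" of this step, which number do they mean? Does it stay put when you pass from one kind of energy to another, from one level to another, or when a solvent model comes in?

Let us fix the convention: energies are given in electronic energy at ωB97M-V/def2-TZVP//B3LYP-D3(BJ)/def2-SVP in the gas phase and a barrier is counted from the minimum at the reactant end of the path, unless something else is named. Start from the bare electronic energy: the calculation finds a barrier of 9.2 kcal/mol in electronic energy above the minimum at the reactant end of the path at ωB97M-V/def2-TZVP//B3LYP-D3(BJ)/def2-SVP in the gas phase. Now take zero-point energy, and the step shows a barrier of 9.0 kcal/mol in electronic energy with zero-point energy above the minimum at the reactant end of the path at ωB97M-V/def2-TZVP//B3LYP-D3(BJ)/def2-SVP in the gas phase. What about enthalpy? There the same saddle point stands at a barrier of 8.4 kcal/mol in enthalpy above the minimum at the reactant end of the path at ωB97M-V/def2-TZVP//B3LYP-D3(BJ)/def2-SVP in the gas phase. The free energy of activation is the Gibbs energy of the saddle point minus that of the starting minimum, the quantity that enters the rate of the step. With harmonic modes, the step has a barrier of 10.0 kcal/mol in free energy (harmonic, 1 atm) above the minimum at the reactant end of the path at ωB97M-V/def2-TZVP//B3LYP-D3(BJ)/def2-SVP in the gas phase. How do you treat the low modes? After Grimme they give a barrier of 9.8 kcal/mol in free energy (low modes after Grimme, 1 atm) above the minimum at the reactant end of the path at ωB97M-V/def2-TZVP//B3LYP-D3(BJ)/def2-SVP in the gas phase. And the standard state? Harmonic modes then give a barrier of 10.0 kcal/mol in free energy (harmonic, 1 M) above the minimum at the reactant end of the path at ωB97M-V/def2-TZVP//B3LYP-D3(BJ)/def2-SVP in the gas phase, and the low modes after Grimme give a barrier of 9.8 kcal/mol in free energy (low modes after Grimme, 1 M) above the minimum at the reactant end of the path at ωB97M-V/def2-TZVP//B3LYP-D3(BJ)/def2-SVP in the gas phase.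

Now hold the geometries and swap the method. What does each level give? On the geometries optimised at B3LYP-D3(BJ)/def2-SVP, the saddle point's and those of the minima on both sides, the barrier in electronic energy above the minimum at the reactant end of the path in the gas phase comes to 7.2 kcal/mol at B3LYP-D3(BJ)/def2-SVP, 6.9 kcal/mol at B3LYP-D3(BJ)/6-31G(d), 9.4 kcal/mol at ωB97X-D/6-311+G(d,p), 9.9 kcal/mol at ωB97X-D/def2-TZVP and 9.2 kcal/mol at ωB97M-V/def2-TZVP. How far does each level sit from the geometry's own? Going from B3LYP-D3(BJ)/def2-SVP to B3LYP-D3(BJ)/6-31G(d)//B3LYP-D3(BJ)/def2-SVP, in electronic energy in the gas phase, moves the barrier, counted from the minimum at the reactant end of the path, by 0.3 kcal/mol: the two values count as about the same. Staying with that comparison, going from B3LYP-D3(BJ)/def2-SVP to ωB97X-D/6-311+G(d,p)//B3LYP-D3(BJ)/def2-SVP, in electronic energy in the gas phase, raises the barrier, counted from the minimum at the reactant end of the path, by 2.2 kcal/mol. Likewise, going from B3LYP-D3(BJ)/def2-SVP to ωB97X-D/def2-TZVP//B3LYP-D3(BJ)/def2-SVP, in electronic energy in the gas phase, raises the barrier, counted from the minimum at the reactant end of the path, by 2.7 kcal/mol.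

Last come two solvents, each with two models. At B3LYP-D3(BJ)/def2-SVP, in electronic energy, a conductor-like polarizable continuum model of acetonitrile in place of the gas phase moves the barrier, counted from the minimum at the reactant end of the path, by 0.8 kcal/mol: the two values count as about the same. The second model of that solvent answers next: at B3LYP-D3(BJ)/def2-SVP, in electronic energy, the SMD (solvation model based on density) continuum model of acetonitrile in place of the gas phase moves the barrier, counted from the minimum at the reactant end of the path, by 0.2 kcal/mol: the two values count as about the same. For the other solvent, at B3LYP-D3(BJ)/def2-SVP, in electronic energy, a conductor-like polarizable continuum model of toluene in place of the gas phase moves the barrier, counted from the minimum at the reactant end of the path, by 0.5 kcal/mol: the two values count as about the same. With its second model, at B3LYP-D3(BJ)/def2-SVP, in electronic energy, the SMD (solvation model based on density) continuum model of toluene in place of the gas phase moves the barrier, counted from the minimum at the reactant end of the path, by 0.3 kcal/mol: the two values count as about the same.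

Where does all this lead? The step has a reaction energy that comes to -19.5 kcal/mol in electronic energy between the minima at the two ends of the path at B3LYP-D3(BJ)/def2-SVP in the gas phase. It closes with a reaction energy that comes to -25.1 kcal/mol in electronic energy between the minima at the two ends of the path at ωB97M-V/def2-TZVP//B3LYP-D3(BJ)/def2-SVP in the gas phase.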